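Which groups sit on or next to the reacting atoms in `O=c1o[cH:9][cH:2][c:5](-c2ccccc2)[cH:7]1.FC(F)(F)[C:8]#[CH:1]>>O=C1O[C@@H:9]2[CH:2]=[C:5](c3ccccc3)[C@H:7]1[C:8](C(F)(F)F)=[CH:1]2`? As drawn, from left to right, this step is a Diels-Alder reaction of a 2-pyrone with an alkyne.

What surrounds the reacting atoms of the pyrone? The pyrone is a six-membered ring of five carbons and one oxygen. C9 bears a hydrogen and is bonded to the ring oxygen. C7 also bears a hydrogen and is bonded to the carbonyl carbon of the ring. C5, the neighbour of C7, bears the phenyl group, and C2, between C5 and C9, bears a hydrogen.

What does the alkyne bring? Its triple bond joins C8, which bears the trifluoromethyl group, to C1, which bears a hydrogen.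

Where does the diene lie? Written with alternating bonds, the pyrone has two carbon-carbon double bonds, C2-C9 and C7-C5, linked by the single bond C5-C2. The ends of this four-carbon chain, C7 and C9, are also linked through the ester group of the ring.

Which bonds form? Two bonds form. C7-C8 joins the ring carbon next to the carbonyl to the alkyne carbon with the trifluoromethyl group. C9-C1 joins the ring carbon next to the oxygen to the alkyne carbon with the hydrogen.

Which bonds change their order? C2-C9 and C7-C5 each drop to a single bond, and C5-C2 rises to a double bond. C8-C1, a triple bond in the alkyne, is a double bond in the product.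

What is new in the product? It is a bicycle: C7 and C9, each with its hydrogen, are joined by three bridges of two atoms each, namely the ester link, C5-C2 and C8-C1.

Electronic energies in the gas phase, barriers from the separated molecules; both levels on geometries from B3LYP-D3(BJ)/def2-SVP. Between B3LYP-D3(BJ)/def2-SVP and B3LYP-D3(BJ)/def2-TZVP this step's barrier moves by +4.2 kcal/mol: from 15.1 kcal/mol to 19.3 kcal/mol. Its class, 163 steps computed alike, has a median of +3.7 kcal/mol for that change, with eight of ten from +2.9 kcal/mol to +4.6 kcal/mol: this step lies inside that span. Add the class's median to a barrier at B3LYP-D3(BJ)/def2-SVP: in eight of ten or more of these steps the sum lay within 0.9 kcal/mol of the barrier at B3LYP-D3(BJ)/def2-TZVP; on a next step of the class allow for as much. This step's own sum, 18.8 kcal/mol, misses its barrier at B3LYP-D3(BJ)/def2-TZVP by 0.5 kcal/mol: within the allowance; with nothing added the two barriers lie 4.2 kcal/mol apart; this step is itself among the 163 steps counted.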